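In `C=[C:5]([O:4]O)/[C:2](C)=[CH:3]\N>>C=[C:5]=[C:2](C)[CH:3](N)[O:4]O` the groups on the reacting atoms can be read straight off the drawing: C5 carries a hydroperoxy group through O4 as well as a terminal methylene, C2 carries a methyl group, and C3 carries an amino group and one hydrogen. Sorted by what happens to the bonds, this step stands with steps that start from one molecule, from two public data sets, recomputed alike, in which likewise a carbon-oxygen bond forms, a carbon-oxygen bond breaks, a carbon-carbon single bond becomes a double bond and a carbon-carbon double bond becomes a single bond. For the class it counts which bonds change and which of them share an atom, nothing else in the molecule; no member has more than 10 non-hydrogen atoms. The starting molecule is a diene built on a chain of four carbons: the methylene carbon is double-bonded to C5, C5 is singly bonded to C2, and C2 is double-bonded to C3. Of the two oxygens, O4 is the one bonded to carbon, and the outer oxygen bears the hydrogen. C3 and C5 have no bond to each other, and C2 stands between them, so the hydroperoxy group changes from one end of a three-carbon unit to the other. C5-O4 breaks and C3-O4 forms, while C2-C3 drops to a single bond and C5-C2 rises to a double bond. At the saddle point C2, C3, O4 and C5 form a ring of four atoms. The product, `C=[C:5]=[C:2](C)[CH:3](N)[O:4]O`, is an allene: C5 now has double bonds to the methylene carbon and to C2, and C3 bears the amino group, the hydroperoxy group and one hydrogen. On geometries from B3LYP-D3(BJ)/def2-SVP throughout: electronic energies in the gas phase, with barriers from the minimum at the reactant end of the path. This step's barrier is 68.0 kcal/mol at M06-2X/def2-TZVP and 62.6 kcal/mol at ωB97M-V/def2-TZVP: it moves by -5.4 kcal/mol. For that change the class's median is -3.6 kcal/mol over 302 steps computed alike; eight of ten lie between -4.7 kcal/mol and -2.9 kcal/mol; this step lies under the lower end of that span. For a next step of this class computed alike, add the class's median to its barrier at M06-2X/def2-TZVP and allow 1.1 kcal/mol either way for the barrier at ωB97M-V/def2-TZVP: it held in eight of ten or more of these steps. With nothing added this step's barriers at M06-2X/def2-TZVP and at ωB97M-V/def2-TZVP lie 5.4 kcal/mol apart; with the median added the sum reads 64.4 kcal/mol and misses by 1.8 kcal/mol: outside the allowance. This step is one of the 302 steps counted.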